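The forecaster thought of a single molecule passing from one side of this arrow to the other: `FC(F)(F)[C:6]([O:5][C@@H:1](c1cccnc1)[CH:7]=[CH2:8])=[NH:4]>>FC(F)(F)[C:6](=[O:5])[NH:4][CH2:8]/[CH:7]=[CH:1]/c1cccnc1`. The step drawn here, read from left to right, is a [3,3]-sigmatropic rearrangement of an allylic imidate to an amide (the Overman type).

Anyone can read the bookkeeping off the drawing. C1 carries the pyridine ring, O5 and C7, and C7 is double-bonded to C8. C6 carries the trifluoromethyl group, O5 and N4. N4-C8 forms and O5-C1 breaks. C7-C8 drops to a single bond and C1-C7 rises to a double bond. C6-O5 rises to a double bond and N4-C6 drops to a single bond.

The forecaster reasoned that the amide should be much more stable than the imidate. It reasoned that the new C1-C7 double bond would be conjugated with the pyridine ring. The pyridyl group on C1 should also stabilise partial positive charge as the carbon-oxygen bond loosens. The forecaster thought the trifluoromethyl group on C6 would make N4 less nucleophilic and would also weaken the imidate relative to the amide. The forecaster expected the aryl group on C1 and the conjugation in the product to lower the barrier a little. The forecaster pictured a central transition state with O5-C1 stretched and N4-C8 still long.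

Now to the calculation, starting with the cost of the step. For the energies, the setting, unless another is named: enthalpy, ωB97X-D/def2-TZVP//B3LYP-D3(BJ)/def2-SVP, the gas phase, with a barrier measured from the reactant at its lowest located minimum. The calculation gives this step a barrier of 31.4 kcal/mol at ωB97X-D/def2-TZVP//B3LYP-D3(BJ)/def2-SVP in the gas phase, in enthalpy, above the reactant at its lowest located minimum. The blind forecast of 26.5 kcal/mol for the barrier in enthalpy above the reactant at its lowest located minimum at ωB97X-D/def2-TZVP//B3LYP-D3(BJ)/def2-SVP in the gas phase turned out 4.9 kcal/mol too low. Across the whole step the energy balance comes to a -21.0 kcal/mol reaction energy at ωB97X-D/def2-TZVP//B3LYP-D3(BJ)/def2-SVP in the gas phase, in enthalpy, between the reactant and the product, each at its lowest located minimum.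

Next comes the geometry at the top of the climb. The reacting atoms O5, C6, N4, C8, C7 and C1 form a ring of six atoms there. It is a chair, with those atoms lying roughly as in the chair form of cyclohexane, not as in its boat form.

A chemist drawing arrows looks at the breaking bond straight away. The path opens with O5-C1 measuring 1.44 Å at the reactant end of the path, and the optimised saddle point has O5-C1 measuring 2.04 Å at the transition state. The forecast of 2.05 Å for O5-C1 turned out 0.01 Å too long, which counts as a hit.

The new bond comes next. The product end of the path has N4-C8 measuring 1.45 Å at the product end of the path, and the saddle point has N4-C8 measuring 2.36 Å at the transition state. The forecast of 2.35 Å for N4-C8 turned out 0.01 Å too short, which counts as a hit.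

Distances tell only part of the story, so the bond orders come in here. For these numbers, the bond orders are of Wiberg's kind, in the IAO basis and the charges are IAO charges, at B3LYP-D3(BJ)/def2-SVP. The two main bonds show an N4-C8 bond order of 0.23 at the transition state and an O5-C1 bond order of 0.32. Around the imidate carbon C6, the computed structure has a C6-O5 bond order of 1.38 and an N4-C6 bond order of 1.58. Along the allyl carbons it has a C1-C7 bond order of 1.33 and a C7-C8 bond order of 1.60.

The charges on the atoms at the two main bonds can be read the same way. The reactant has -0.33 e on O5 at the reactant end of the path, and the saddle point has -0.46 e on O5 at the transition state. At the alkene end, the reactant has -0.27 e on C8 at the reactant end of the path, and the saddle point has -0.17 e on C8 at the transition state.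

That leaves the question of how the bond changes are shared out along the path. The path runs in one stage, and along the path O5-C1 changes before N4-C8. N4-C8 has covered 23% of the way to its product bond order at the transition state, and O5-C1 has covered 64% of the way to its product bond order. The two forming and breaking bonds have made 44% of their change in bond order on average, and the step has a synchronicity of 0.52 at the transition state. The blind forecast that the transition state would be central holds: the transition state is central.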